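`C/[N+:6]([O-:8])=[CH:4]/c1ccc(Cl)cc1.C1[CH:7]=[CH:3]1`

The ring to start from is the one the reacting atoms form at the saddle point: five atoms, running C4, N6, O8, C3, C7 and back to C4. Those labels come from the reaction as drawn: `C/[N+:6]([O-:8])=[CH:4]/c1ccc(Cl)cc1.C1[CH:7]=[CH:3]1>>C[N:6]1[O:8][C@H:3]2C[C@H:7]2[C@@H:4]1c1ccc(Cl)cc1`. As drawn, from left to right, this step is a 1,3-dipolar cycloaddition of a nitrone to an alkene.

Left side: the nitrone `C/[N+:6]([O-:8])=[CH:4]/c1ccc(Cl)cc1`. Reading along its reacting chain, C4 is double-bonded to N6, and N6 is single-bonded to O8. The formal charges are plus on N6 and minus on O8. Right side: cyclopropene, `C1[CH:7]=[CH:3]1`. Here the C7-C3 bond is the double bond, and both of these carbons are joined to one methylene carbon, closing a three-membered ring.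

Now what each reacting atom carries. C4 bears one hydrogen and a para-chlorophenyl group, with the chlorine opposite the point of attachment on the benzene ring. N6 bears a methyl group. O8 is bonded to N6 alone. C3 and C7 each bear one hydrogen and the shared methylene carbon. As drawn, these two carbons carry identical groups, and only the labels tell them apart.

What has to change, bond by bond: two bonds form, C4-C7 and O8-C3. C4 ends up bonded to C7, and O8 ends up bonded to C3. The C4-N6 bond drops to a single bond. The C7-C3 bond drops to a single bond as well. N6-O8 is drawn single on both sides of the arrow. The formal charges on N6 and O8 are gone from the drawn product, `C[N:6]1[O:8][C@H:3]2C[C@H:7]2[C@@H:4]1c1ccc(Cl)cc1`.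

Reading that product: it is an isoxazolidine ring, with N6 still holding its methyl group and C4 still holding the para-chlorophenyl group. The three-membered carbon ring is still there, fused to the isoxazolidine ring along C7-C3. C3, C7 and C4 are all drawn as defined stereocentres. The shape of the saddle point is endo.

For this step, then, the question to pin down: how far have C4-C7 and O8-C3 come at the saddle point?

Energies are electronic, at B3LYP-D3(BJ)/def2-SVP in the gas phase, counted from the complex of the two partners; how far a bond has come means the share made of its change in Wiberg bond order between the path's two ends. 12.1 kcal/mol up to the saddle point, -39.4 kcal/mol from end to end of the path. At the saddle point C4-C7 measures 2.25 Å (bond order 0.31) and O8-C3 measures 2.12 Å (bond order 0.32). On the mean the two forming bonds have come 32% of their way at the saddle point; the 415 steps of its class computed alike show a median of 39%, eight of ten between 30% and 42%: this step lies inside that span. Halved at the median of their reaction energies, -20.9 kcal/mol, these steps show a median of 37% at the saddle points of the more downhill half and of 41% in the other half: in this class the bonds have come less far at the saddle points of the more downhill steps; this step is of the more downhill half. Beside two other classes computed alike, from the most downhill on, each with its median reaction energy and the median of how far the bonds have come at its saddle points: a 1,3-dipolar cycloaddition of an azomethine imine to an alkyne, 57 steps: -58.7 kcal/mol, 24%; this step's class, 415 steps: -20.9 kcal/mol, 39%; a loss of carbon monoxide from a furan-2,3-dione to an alpha-oxoketene, 158 steps: +18.8 kcal/mol, 69%. In this step's class the bonds have come within 9 points of the class's median in eight of ten or more of the steps: so much to allow for on a next step of the class; less far the more downhill that next step is.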